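`CC(=O)[C:5]#[N+:9][O-:1].C/[CH:8]=[CH:3]/[N+](=O)[O-]`

The ring of atoms in which the bonds change has five members at the saddle point, C5, N9, O1, C3 and C8, in the reaction `CC(=O)[C:5]#[N+:9][O-:1].C/[CH:8]=[CH:3]/[N+](=O)[O-]>>CC(=O)[C:5]1=[N:9][O:1][C@H:3]([N+](=O)[O-])[C@H:8]1C`.

What does each partner bring to that ring? The nitrile oxide `CC(=O)[C:5]#[N+:9][O-:1]` brings a chain of three atoms. An acetyl group stands on C5, C5 is triply bonded to N9 as drawn, N9 bears a formal positive charge, and O1, bonded to N9, bears a formal negative charge. The two ends of this chain are C5 and O1. The partner `C/[CH:8]=[CH:3]/[N+](=O)[O-]` brings the two carbons of its double bond, C8-C3. A methyl group stands on C8, a nitro group stands on C3, and the two groups are drawn trans.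

Which end meets which carbon? The product `CC(=O)[C:5]1=[N:9][O:1][C@H:3]([N+](=O)[O-])[C@H:8]1C` settles this as drawn. C5 is bonded to C8, and O1 is bonded to C3. The oxygen end of the chain therefore meets the carbon with the nitro group, and the carbon end meets the carbon with the methyl group.

What becomes of the bonds? C5-C8 forms and O1-C3 forms. C5-N9 drops to a double bond, and C8-C3 drops to a single bond. N9-O1 is drawn as a single bond on both sides. The formal charges on N9 and O1 are absent from the product, whose ring has five atoms. The acetyl group stays on C5, while C3 and C8 each keep one hydrogen and are drawn as stereocentres.

How high is the barrier to closing this ring?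

Each number in a solvent rests on single points at the gas-phase geometries, in electronic energy at B3LYP-D3(BJ)/def2-SVP, and is set against the gas phase; the barrier is counted from the complex of the two partners; up to 0.5 kcal/mol counts as about the same. The calculation gives a barrier of 14.6 kcal/mol in the gas phase.

In acetonitrile the conductor-like model lowers the barrier by 1.7 kcal/mol and SMD lowers it by 1.7 kcal/mol. In toluene the conductor-like model lowers the barrier by 0.9 kcal/mol and SMD lowers it by 0.5 kcal/mol: the second counts as about the same as in the gas phase. Of the two solvents in the conductor-like model, acetonitrile gives the lower barrier, by 0.8 kcal/mol.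

By charge is meant the IAO charge. The labelled atoms are C5, N9 and O1 of the nitrile oxide and C3 and C8 of the other partner, and at them C5-C8 and O1-C3 form, C5-N9 drops to a double bond, C8-C3 drops to a single bond, and N9-O1 stands between N9 and O1 as a single bond as drawn. The labelled atoms bear 0.21 e less charge, whatever its sign, at the transition state than at the reactant end of the path. Take 100 steps computed alike whose labelled atoms bear over 0.10 e less charge, signs aside, at the transition state: acetonitrile in the conductor-like model lowers the barrier in 31 of them, leaves it about the same in 36 and raises it in 33; this step is among the 31 with the lower barrier; in SMD acetonitrile lowers this step's barrier.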